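`C[SiH:7](C)[C@H:8]1[CH:4]=[CH:1][CH:3]=[C:6]1C1CCC1`

The dimethylsilyl group sits on C8 of the reactant `C[SiH:7](C)[C@H:8]1[CH:4]=[CH:1][CH:3]=[C:6]1C1CCC1`, and C8 carries one hydrogen besides. On one side of C8 lies C6, which bears the cyclobutyl group; on the other side lies C4, which bears one hydrogen. The silicon atom, Si7, holds two methyl groups and one hydrogen and is bonded to the ring through C8 alone. The carbocycle of the reactant is a ring of five carbon atoms and holds two carbon-carbon double bonds, and the cyclobutyl substituent is a saturated ring of four carbon atoms. In the reactant the double bonds are C4-C1 and C3-C6, so C8 is the one saturated ring carbon, and C1 and C3 each bear one hydrogen.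

In this step the dimethylsilyl group moves across the ring: the new bond Si7-C4 forms and Si7-C8 breaks, so the group passes from C8 to the neighbouring C4, the ring carbon on the side away from C6. Within the ring, C8-C6 rises to a double bond and C1-C3 rises to a double bond, while C4-C1 drops to a single bond and C3-C6 drops to a single bond.

The product is `C[SiH:7](C)[C@@H:4]1[CH:8]=[C:6](C2CCC2)[CH:3]=[CH:1]1`, an isomer of the reactant. Its saturated ring carbon is C4, which carries the dimethylsilyl group and one hydrogen. The cyclobutyl group stays on C6, which is now double-bonded to C8 and single-bonded to C3. C8 now bears one hydrogen and stands between C4 and C6, so the carbon with the cyclobutyl group is no longer a neighbour of the carbon with the silyl group. The silicon atom keeps its two methyl groups and its hydrogen, and C1 and C3 keep one hydrogen each. C8 in the reactant and C4 in the product are each drawn as stereocentres.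

As drawn, this reaction is a [1,5]-sigmatropic shift of a silyl group around a cyclopentadiene ring; a card of that class is counted over 43 such reactions that we have computed ourselves, each with a path that joins its two ends; all of them are computed here along the path that moves the silyl group from the saturated ring carbon to the neighbouring ring carbon on the side away from the ring's other group, and start from a 5-(dimethylsilyl)cyclopentadiene with a group at position 1, a 5-silylcyclopentadiene with a group at position 1 or a 5-(trimethylsilyl)cyclopentadiene with a group at position 1; of this reaction the same holds, and the card was counted without it. The level is ωB97M-V/def2-TZVP//B3LYP-D3(BJ)/def2-SVP in the gas phase, the energies are electronic, and a barrier counts from the minimum at the reactant end of the path. On the card the middle eight tenths of the barriers run from 12.3 kcal/mol to 14.3 kcal/mol, around a median of 12.8 kcal/mol: that median is the estimate for this reaction. Tried on its own members, each left out in turn, the median of the others misses the calculated barrier by 0.7 kcal/mol on the mean; 91% of these estimates lie within two kcal/mol. This reaction's barrier from the calculation itself is 12.6 kcal/mol. This barrier lies inside the span in which eight of ten of the card's barriers lie. The estimate is 0.2 kcal/mol too high; this miss is smaller than the card's mean error, 0.7 kcal/mol. At the saddle point, for Si7-C4 the card's middle eight tenths run from 2.14 Å to 2.20 Å; the median of all, 2.15 Å, is the estimate; the calculated length, 2.17 Å, lies 0.02 Å from it; for Si7-C8 the card's middle eight tenths run from 2.14 Å to 2.19 Å; the median of all, 2.16 Å, is the estimate; the calculated length, 2.18 Å, lies 0.02 Å from it. As judged by how far its bonds have changed, the saddle point is central.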